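`O=C1CC[N+:1](=[CH2:2])[N-:9]1.COC[C:6]#[CH:8]>>COC[C:6]1=[CH:8][CH2:2][N:1]2CCC(=O)[N:9]21`

`O=C1CC[N+:1](=[CH2:2])[N-:9]1.c1csc([C:6]#[CH:8])c1>>O=C1CC[N:1]2[CH2:2][CH:8]=[C:6](c3cccs3)[N:9]12`

Read from left to right, both reactions drawn here are of one class: each is a 1,3-dipolar cycloaddition of an azomethine imine to an alkyne.

One group is swapped between these two reactions: the group on C6 of the alkyne, methoxymethyl in the methoxymethyl member and 2-thienyl in the 2-thienyl member. The azomethine imine is common to both: a five-membered ring holding N1 and N9 side by side, two methylene carbons, and a carbonyl carbon bonded to N9. N1 carries the positive charge and a double bond out of the ring to the methylene carbon C2; N9 carries the negative charge. The alkyne is terminal: C8 carries a hydrogen, C6 carries the group. In both members C2-C8 forms and N9-C6 forms. C2-N1 drops to a single bond, and the C8-C6 triple bond ends up as a double bond. C6 gains a bond, and the changed group sits directly on it. In the methoxymethyl member, a methylene joins C6 to an ether oxygen that carries a methyl. In the 2-thienyl member, C6 is joined to the carbon next to sulfur in a five-membered ring. The products are neutral: two fused five-membered rings sharing N1 and N9, the new one running N1, C2, C8, C6, N9, with its double bond between C6 and C8 and the group on C6.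

At 1.0 kcal/mol or less a gap counts as too close to call; the numbers compared are electronic energies in the gas phase; one set of geometries, from B3LYP-D3(BJ)/def2-SVP, serves both levels; the two barriers have the same kind of zero: the separated molecules.

At B3LYP-D3(BJ)/def2-SVP the calculation gives 2.7 kcal/mol for the methoxymethyl member and 2.6 kcal/mol for the 2-thienyl member; at 0.1 kcal/mol apart the two are too close to call.

At ωB97M-V/def2-TZVP the barrier is 7.5 kcal/mol for the methoxymethyl member and 9.3 kcal/mol for the 2-thienyl member; the gap is 1.8 kcal/mol, and the lower barrier is the methoxymethyl member's.

The change from B3LYP-D3(BJ)/def2-SVP to ωB97M-V/def2-TZVP moves the methoxymethyl member's barrier by +4.8 kcal/mol and the 2-thienyl member's by +6.7 kcal/mol; the 2-thienyl member's barrier less the methoxymethyl member's makes a gap of -0.1 kcal/mol before the change and of +1.8 kcal/mol after, a move of 1.9 kcal/mol.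

With 150 pairs of 171 reactions of this class counted, the median size of a barrier's move is 5.2 kcal/mol, that of a gap's move 0.3 kcal/mol; 0.8 kcal/mol or less is the move of eight gaps in ten; of the 104 pairs with a called gap at B3LYP-D3(BJ)/def2-SVP the order is the same at ωB97M-V/def2-TZVP for 97, the other way round for none and too close to call for 7; the class's count takes in this pair too.

Should a further pair of this class come up, the gap at B3LYP-D3(BJ)/def2-SVP stands for the gap at ωB97M-V/def2-TZVP, give or take 0.8 kcal/mol in eight cases of ten; the barriers themselves move at least twice as far: 5.2 kcal/mol in the median against 0.3 kcal/mol; what is counted is what the change of level does to a pair's gap, not the error of either level.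

The gap of this pair moves by 1.9 kcal/mol, which lies beyond the 0.8 kcal/mol that covers eight cases of ten; too close to call at B3LYP-D3(BJ)/def2-SVP, the pair's order is called at ωB97M-V/def2-TZVP: the methoxymethyl member has the lower barrier.

How often such an estimate holds was counted on some computed cases of the class; for further cases it may hold less often.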